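Two bonds have to be made in `COc1cccc([C:6]#[N+:2][CH2-:3])c1.COC(=O)[C:4]#[N:1]>>COC(=O)[C:4]1=[N:1][CH2:3][N:2]=[C:6]1c1cccc(OC)c1`: C6-C4 and C3-N1, and neither reactant loses an atom on the way. C4-N1 and C6-N2 are each drawn triple on one side of the arrow and double on the other. Trust nothing yet but the drawing, and read it atom by atom. The first reactant, `[CH2-:3][N+:2]#[C:6]c1cccc(OC)c1`, carries the methoxyphenyl ring on C6. C6 is triply bonded to N2, N2 holds the positive formal charge, and its neighbour C3, a methylene end, holds the negative one. The second reactant, `COC(=O)[C:4]#[N:1]`, carries the ester group on C4, and C4 is triply bonded to N1. The product, `COC(=O)[C:4]1=[N:1][CH2:3][N:2]=[C:6]1c1cccc(OC)c1`, holds a five-membered ring. There C3 is bonded to both N1 and N2, and C4 to C6, with the aryl ring still on C6 and the ester group still on C4.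

The step drawn here, read from left to right, is a 1,3-dipolar cycloaddition of a nitrile ylide to a cyano group.

A sceptic wants the terms of every number ahead of the number itself. One convention governs the energies: what follows is electronic energy at B3LYP-D3(BJ)/def2-SVP in the gas phase, with each barrier counted from the complex of the two partners, wherever nothing else is named. A second covers the bonds: by bond order is meant the Wiberg bond order in the IAO basis.

Start with the two pairs of atoms. How far apart are C6 and C4, and C3 and N1, at the opening of the stretch in which the bonds change? 3% of the way along the stretch of the path in which the bonds change, the electronic energy at B3LYP-D3(BJ)/def2-SVP in the gas phase lies 2.5 kcal/mol above the complex of the two partners; C6-C4 measures 2.58 Å (bond order 0.08), C3-N1 measures 2.78 Å (0.07).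

That stretch needs a landmark. Where on it does the transition state lie? 35% of the stretch of the path in which the bonds change lies before the transition state. Is a place on the path the same thing as progress in the bond orders, and is this transition state early or late? At the transition state the two forming bonds stand, on average, at 22% of their change in bond order; under 40% counts as early and over 60% as late, so it is early; the per cent of the stretch measures something else, the place on the way. How high is the saddle point itself? In the calculation the climb comes out as a 5.6 kcal/mol barrier at B3LYP-D3(BJ)/def2-SVP in the gas phase, in electronic energy, above the complex of the two partners. Beside it stands a 6.7 kcal/mol barrier at ωB97M-V/def2-TZVP//B3LYP-D3(BJ)/def2-SVP in the gas phase, in electronic energy, above the complex of the two partners.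

Along the path the bonds change in one stage. Look again at C6-C4 and C3-N1. What do the two new bonds measure near the close of the stretch? 97% of the way along the stretch of the path in which the bonds change, the electronic energy at B3LYP-D3(BJ)/def2-SVP in the gas phase lies 45.4 kcal/mol below the complex of the two partners; C6-C4 measures 1.59 Å (bond order 0.96), C3-N1 measures 1.56 Å (0.95). At 97% of that stretch the path is not yet at its end: the energy there lies 11.2 kcal/mol above the minimum at the product end of the path. For the whole step the calculation gives a -56.6 kcal/mol reaction energy at B3LYP-D3(BJ)/def2-SVP in the gas phase, in electronic energy, between the minima at the two ends of the path.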